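At the reactant end of the path two molecules lie side by side, with every bond still as drawn. One is `Cl[C:7]#[N+:6][O-:9]`, a chain in which chlorine sits on C7, C7 is triply bonded to N6, and N6 carries the formal positive charge next to the negatively charged O9. The other is `COC(=O)[C:2](F)=[CH2:8]`, an alkene whose C2 bears both a fluorine and the methyl ester group, while C8 is a plain methylene end.

What has to happen to reach `COC(=O)[C@:2]1(F)[C:7](Cl)=[N:6][O:9][CH2:8]1`? C7-C2 forms and O9-C8 forms, so a ring closes through C2, C7, N6, O9 and C8. In the drawn product C7-N6 drops to a double bond and C2-C8 drops to a single bond. The ring of the product has five members, and C2 has become a stereocentre with four different neighbours.

Three things are open. Where on the way does the transition state lie? Which of the two new bonds has come further there? And how high is the climb?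

To speak of how far a bond has come, a measure is needed: the bond orders are of Wiberg's kind, in the IAO basis. The stretch of the path in which the bonds change serves as the ruler for position.

Where is the saddle point on that ruler? According to the calculation, the transition state lies at 33% of the stretch of the path in which the bonds change. The reacting atoms form a ring of five atoms there, with the ester carbonyl group s-cis to the C2-C8 double bond, and judged by how far the bond changes have come, the transition state is early.

Do the carbon-carbon contact and the oxygen-carbon contact differ at that place? The computed bond orders say that O9-C8 and C7-C2 are about equally far along at the transition state. As for the course of the whole path, along the path the bonds change in one stage.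

Now the height. A convention comes in here: unless something else is named, an energy here is an electronic energy at B3LYP-D3(BJ)/def2-SVP in the gas phase, and a barrier is counted from the complex of the two partners. The saddle point stands for an 11.4 kcal/mol barrier in electronic energy above the complex of the two partners at B3LYP-D3(BJ)/def2-SVP in the gas phase. A single-point energy on the same geometry gives a 14.1 kcal/mol barrier in electronic energy above the complex of the two partners at ωB97M-V/def2-TZVP//B3LYP-D3(BJ)/def2-SVP in the gas phase.

Beyond the saddle point, the thing to look at is the pair of gaps between the two molecules, from C7 across to C2 and from O9 across to C8. What do they measure near the middle of the stretch, and where does the energy stand? In the computed path, at 48% of the stretch of the path in which the bonds change the electronic energy at B3LYP-D3(BJ)/def2-SVP in the gas phase is 8.6 kcal/mol above the complex of the two partners, with C7-C2 at 2.10 Å (bond order 0.43), O9-C8 at 2.09 Å (0.43).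

The midpoints of the two bond changes can be located as well: C7-C2 is half changed at 52% of the stretch of the path in which the bonds change, and O9-C8 is half changed at 51% of that stretch.

What remains is the product end. The ring is drawn closed there, and the question is what lengths and bond orders the two new links have close to the end of the stretch, and how the energy compares with the complex. The path shows that at 97% of the stretch of the path in which the bonds change the electronic energy at B3LYP-D3(BJ)/def2-SVP in the gas phase is 32.6 kcal/mol below the complex of the two partners, with C7-C2 at 1.62 Å (bond order 0.89), O9-C8 at 1.59 Å (0.86).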